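`C[C:3]#[N+:5][CH2-:2].C1C[CH:4]=[CH:8]O1>>C[C:3]1=[N:5][CH2:2][C@@H:8]2OCC[C@H:4]12`

`[CH:3]#[N+:5][CH2-:2].C1C[CH:4]=[CH:8]O1>>C1C[C@@H:4]2[CH:3]=[N:5][CH2:2][C@@H:8]2O1`

As drawn, from left to right, either reaction is a 1,3-dipolar cycloaddition of a nitrile ylide to an alkene.

Same in both: the alkene partner, a five-membered ring of four carbons and one oxygen, with its double bond between C4 and C8 and with C8 bonded to the ring oxygen. Same too: the ylide skeleton, where a methylene end, C2, with the formal negative charge, sits on N5, which has the formal positive charge and a triple bond to C3. C3-C4 forms and C2-C8 forms; no bond is drawn as breaking. C4-C8 drops to a single bond, and the triple bond at nitrogen is drawn as a double bond in the product. The one change is the group on C3: a methyl group in the methyl member, a hydrogen in the hydrogen member. It sits directly on an atom that gains a bond. Each product is a fused bicyclic compound: a new five-membered ring of C3, N5, C2, C8 and C4, holding the carbon-nitrogen double bond, shares C4-C8 with the oxygen ring.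

The level B3LYP-D3(BJ)/def2-SVP and the gas phase apply to every barrier here; each structure is optimised at B3LYP-D3(BJ)/def2-SVP, and the harmonic frequencies are computed on it at the same level; no lower barrier is named where the two lie within 1.0 kcal/mol; either member's barrier starts from the separated molecules; the free energies are for 298.15 K, each molecule taken as an ideal gas at 1 atm; from two separated molecules a barrier in free energy also counts the free motion that is lost when the two move as one at the saddle point, which the electronic energy leaves out.

In electronic energy, the methyl member has a barrier of 6.1 kcal/mol and the hydrogen member one of 7.5 kcal/mol; the methyl member's is the lower by 1.4 kcal/mol.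

The methyl member's barrier stands at 19.4 kcal/mol and the hydrogen member's at 20.8 kcal/mol in free energy; the methyl member's is the lower by 1.4 kcal/mol.

The change from electronic energy to free energy moves the methyl member's barrier by +13.3 kcal/mol and the hydrogen member's by +13.3 kcal/mol: taken as the hydrogen member's barrier less the methyl member's, the gap is +1.4 kcal/mol before the change and after, the same to the tenth.

Among 128 counted pairs that 130 reactions of the class form, 13.2 kcal/mol is the median size of a barrier's move and 0.3 kcal/mol that of a gap's; eight of ten gaps move by 0.7 kcal/mol or less; of the 94 pairs whose gap is called in electronic energy, the order in free energy is the same in 92, the reverse in none and too close to call in 2; this pair is one of those counted.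

When a further pair of the class is taken up, the estimate of the gap in free energy is the gap in electronic energy, to within 0.7 kcal/mol in eight cases of ten; a single barrier is another matter: its median move, 13.2 kcal/mol, is at least twice the gap's, 0.3 kcal/mol; these numbers are on the change of the kind of energy alone, not on how true the harmonic treatment is.

Worked on this pair: a move of 0.0 kcal/mol, within the allowance of 0.7 kcal/mol; the methyl member has the lower barrier in electronic energy and in free energy alike: the order holds.

How often such an estimate holds was counted on some computed cases of the class; for further cases it may hold less often.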